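In `C1CC([C@@H:7]2O[CH2:5][CH:8]=[CH:2]2)C1>>C1CC([c:7]2o[cH:5][cH:8][cH:2]2)C1.[H][H]`, the bonds to be made and broken are H7-H5, which forms, and H7-C7 and C5-H5, which break. The step drawn here, read from left to right, is a loss of dihydrogen from a five-membered ring (a 1,4-elimination across the ring). The reactant is a five-membered ring of one oxygen and four carbons, with C7 and C5 both bonded to that oxygen and C2 and C8 joined by the ring's double bond. C7 is a stereocentre carrying H7 and a cyclobutyl group, and it is bonded to C2. C5 is a methylene carbon carrying H5 and one further hydrogen, and it is bonded to C8. The product ring is a furan: C7-C2 rises to a double bond, C8-C5 rises to a double bond, and C2-C8 drops to a single bond. C7 now bears the cyclobutyl group and no hydrogen, C5 bears one hydrogen, and H7 and H5 make up a separate molecule of dihydrogen. Geometries from B3LYP-D3(BJ)/def2-SVP; on them electronic energies in the gas phase, barriers from the reactant at its lowest located minimum. Between M06-2X/def2-TZVP and ωB97M-V/def2-TZVP this step's barrier moves by -1.5 kcal/mol: from 54.6 kcal/mol to 53.1 kcal/mol. Computed alike, 266 steps of its class show a median move of -1.1 kcal/mol; eight of ten are found in the span from -1.7 kcal/mol to -0.9 kcal/mol: this step lies inside that span. The ωB97M-V/def2-TZVP barrier of a next step computed alike is estimated from its M06-2X/def2-TZVP barrier by adding the class's median, and 0.6 kcal/mol is the allowance: eight of ten or more of the counted steps lay inside. By themselves this step's two barriers differ by 1.5 kcal/mol; after the median is added the sum, 53.5 kcal/mol, stands 0.4 kcal/mol away, within the allowance. This step belongs to the 266 steps counted.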